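The step is drawn as `CC(=O)c1ccc([N+:5](=[CH2:7])[CH-:4]/[CH:2]=[CH:9]\[CH3:10])cc1>>CC(=O)c1ccc([N:5]([CH3:7])/[CH:4]=[CH:2]\[CH:9]=[CH2:10])cc1`. On the left, N5 bears a benzene ring with an acetyl group para to it, carries a formal positive charge and is double-bonded to the methylene carbon C7. Its other chain neighbour, C4, bears a formal negative charge and is joined to C2, and C2 is double-bonded to C9. C9 carries the methyl carbon C10, and H10 is one of the hydrogens on C10.

As drawn, from left to right, this step is a [1,6] shift of hydrogen from a methyl group, cis to the dipole on the far carbon of the vinyl group, to the methylene end of a vinyl azomethine ylide, giving an N-methyl-1-aminodiene.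

Reading across the arrow, H10-C10 breaks and H10-C7 forms. In the same step, C10-C9 and C2-C4 each rise to a double bond, while C9-C2 and N5-C7 each drop to a single bond.

How long are the two contacts to H10 at the saddle point? The optimised structure has H10-C7 at 1.56 Å and H10-C10 at 1.25 Å at the transition state. The two ends of the path have H10-C10 measuring 1.12 Å at the reactant end of the path and H10-C7 measuring 1.10 Å at the product end of the path.

How far has each bond come? Charges are IAO charges and bond orders are Wiberg bond orders in the IAO basis, at B3LYP-D3(BJ)/def2-SVP. The calculation gives H10-C7 with a bond order of 0.32 at the transition state and H10-C10 with a bond order of 0.62. H10-C7 has made 29% of its change in bond order, and H10-C10 has made 30% of its change in bond order. H10-C10 and H10-C7 are about equally far along at the transition state. What charge does H10 carry on its way between the two carbons? Here the computed values are H10 with a charge of 0.13 e at the reactant end of the path and H10 with a charge of 0.13 e at the transition state.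

What of the bonds along the chain? The saddle point shows C10-C9 with a bond order of 1.26 and C9-C2 with a bond order of 1.50. Nearer the nitrogen stand C2-C4 with a bond order of 1.40 and N5-C7 with a bond order of 1.22.

Where on the path does this structure lie? The transition state is early, and the path has a single stage.

How high is the climb, and where does the step end? Unless something else is named, an energy here is an electronic energy at B3LYP-D3(BJ)/def2-TZVP on geometries from B3LYP-D3(BJ)/def2-SVP in the gas phase and a barrier is counted from the reactant at its lowest located minimum. The hydrogen shift has a 9.3 kcal/mol barrier above the reactant at its lowest located minimum, in electronic energy at B3LYP-D3(BJ)/def2-TZVP//B3LYP-D3(BJ)/def2-SVP in the gas phase. It ends with a reaction energy that comes to -26.5 kcal/mol between the reactant and the product, each at its lowest located minimum, in electronic energy at B3LYP-D3(BJ)/def2-TZVP//B3LYP-D3(BJ)/def2-SVP in the gas phase.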